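Student: How high is the barrier when `C[N-:2][N+:3]#[C:1]C(F)(F)F` adds to `[CH:7]#[C:9]C`, and what does the figure become when the level of theory is changed?

Tutor: Begin with the bonds. C1-C7 forms and N2-C9 forms; these are the two new bonds. No bond of either molecule breaks outright. Write the labelled reaction out, `C[N-:2][N+:3]#[C:1]C(F)(F)F.C[C:9]#[CH:7]>>C[n:2]1[n:3][c:1](C(F)(F)F)[cH:7][c:9]1C`, and read where each atom sits. C1 carries the trifluoromethyl group and is drawn with a triple bond to N3. N3 bears the formal positive charge, and its neighbour N2 bears the formal negative charge and a methyl group. In the alkyne, C7 is the end with the hydrogen and C9 is the end with the methyl group. C1 is joined to C7 and N2 to C9, so a ring closes, and the product `C[c:9]1[cH:7][c:1](C(F)(F)F)[n:3][n:2]1C` is drawn as a ring of five atoms with the two methyl groups on neighbouring positions. At the saddle point the reacting atoms C1, N3, N2, C9 and C7 form a ring of five atoms.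

The structures say what changes. How high is the climb to that saddle point? How much energy is set free once the ring is closed? And how do both answers read at a level other than that of the geometry?

A convention comes before any energy: energies are given in electronic energy at B3LYP-D3(BJ)/def2-SVP in the gas phase, unless something else is named, and a barrier is counted from the separated molecules. For the approach of the two molecules the calculation finds a 3.9 kcal/mol barrier in electronic energy above the separated molecules at B3LYP-D3(BJ)/def2-SVP in the gas phase. Closing the ring comes with a -116.6 kcal/mol reaction energy in electronic energy between the separate, relaxed molecules of the two sides at B3LYP-D3(BJ)/def2-SVP in the gas phase.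

Now the single points, with the neighbour in name of the geometry's own level as the start. There the saddle point stands at a 2.8 kcal/mol barrier in electronic energy above the separated molecules at B3LYP-D3(BJ)/6-31G(d)//B3LYP-D3(BJ)/def2-SVP in the gas phase, and going from B3LYP-D3(BJ)/def2-SVP to B3LYP-D3(BJ)/6-31G(d)//B3LYP-D3(BJ)/def2-SVP, in electronic energy in the gas phase, lowers the barrier, counted from the separated molecules, by 1.1 kcal/mol.

Next come the two levels that share another name. One of them yields a 6.6 kcal/mol barrier in electronic energy above the separated molecules at M06-2X/6-31G(d)//B3LYP-D3(BJ)/def2-SVP in the gas phase; going from B3LYP-D3(BJ)/def2-SVP to M06-2X/6-31G(d)//B3LYP-D3(BJ)/def2-SVP, in electronic energy in the gas phase, raises the barrier, counted from the separated molecules, by 2.7 kcal/mol. Its companion returns an 8.4 kcal/mol barrier in electronic energy above the separated molecules at M06-2X/6-311+G(d,p)//B3LYP-D3(BJ)/def2-SVP in the gas phase, and going from B3LYP-D3(BJ)/def2-SVP to M06-2X/6-311+G(d,p)//B3LYP-D3(BJ)/def2-SVP, in electronic energy in the gas phase, raises the barrier, counted from the separated molecules, by 4.5 kcal/mol. The reaction energies of this pair are a -122.9 kcal/mol reaction energy in electronic energy between the separate, relaxed molecules of the two sides at M06-2X/6-31G(d)//B3LYP-D3(BJ)/def2-SVP in the gas phase and a -117.0 kcal/mol reaction energy in electronic energy between the separate, relaxed molecules of the two sides at M06-2X/6-311+G(d,p)//B3LYP-D3(BJ)/def2-SVP in the gas phase.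

Two levels remain. As for one of them, going from B3LYP-D3(BJ)/def2-SVP to PBE0-D3(BJ)/def2-TZVP//B3LYP-D3(BJ)/def2-SVP, in electronic energy in the gas phase, raises the barrier, counted from the separated molecules, by 2.7 kcal/mol. As for the other, going from B3LYP-D3(BJ)/def2-SVP to ωB97M-V/def2-TZVP//B3LYP-D3(BJ)/def2-SVP, in electronic energy in the gas phase, raises the barrier, counted from the separated molecules, by 4.8 kcal/mol.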